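I start with what is drawn: `C/[CH:8]=[CH:2]/[CH2:9][O:3]/[CH:6]=[CH:7]/c1cccc(F)c1>>C[C@@H:8]([CH:2]=[CH2:9])[C@@H:7](c1cccc(F)c1)[CH:6]=[O:3]`. C8 carries the methyl group and is double-bonded to C2. C2 joins the methylene carbon C9, and C9 sits on O3. O3 is bonded to C6, and C6 is double-bonded to C7, which bears the fluorophenyl group. So the methyl group stands on one end of the bond to be made and the aryl ring on the other.

Now I commit to the bonds. C7-C8 forms and O3-C9 breaks. C6-O3 rises to a double bond, and C9-C2 rises to a double bond. C7-C6 drops to a single bond, and C2-C8 drops to a single bond. The reacting atoms form a ring of six atoms, a chair at the saddle point. The step drawn here, read from left to right, is a Claisen-type [3,3]-sigmatropic rearrangement of an allyl vinyl or allyl aryl ether, sulfide or amine.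

How high is the climb? The forecaster reasoned that C7 would give up the conjugation between the aryl ring and the vinyl ether double bond. That should cost some stability at the saddle point. The aryl group was also expected to spread the partial radical or charge character on C7, and that should pay part of the cost back. The methyl group on C8 was thought to help the forming end slightly. The forecaster expected an ordinary barrier for a substituted allyl vinyl ether in a chair, nudged slightly upward.

At the other end of the path, the forecaster argued that the step would trade a carbon-carbon double bond and a carbon-oxygen single bond for a carbon-oxygen double bond and a carbon-carbon single bond. It reasoned that the much stronger carbonyl would make the step clearly downhill. It also expected the lost conjugation and the added branching to trim that driving force somewhat.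

Now I need an energy. Energies are given in electronic energy at ωB97M-V/def2-TZVP//B3LYP-D3(BJ)/def2-SVP in the gas phase and a barrier is counted from the reactant at its lowest located minimum, unless something else is named. The calculation gives a barrier of 30.3 kcal/mol in electronic energy above the reactant at its lowest located minimum at ωB97M-V/def2-TZVP//B3LYP-D3(BJ)/def2-SVP in the gas phase. The blind forecast of 30.0 kcal/mol for the barrier in electronic energy above the reactant at its lowest located minimum at ωB97M-V/def2-TZVP//B3LYP-D3(BJ)/def2-SVP in the gas phase proved 0.3 kcal/mol too low, which counts as a hit.

Next I walk through the methods. Level after level on the same structures (the saddle point and the minima on both sides, from B3LYP-D3(BJ)/def2-SVP), the barrier in electronic energy above the reactant at its lowest located minimum in the gas phase reads 24.7 kcal/mol at B3LYP-D3(BJ)/def2-SVP, 30.1 kcal/mol at M06-2X/6-311+G(d,p), 31.9 kcal/mol at M06-2X/def2-TZVP, 28.5 kcal/mol at ωB97X-D/6-311+G(d,p) and 30.3 kcal/mol at ωB97M-V/def2-TZVP. I measure each shift against the method of the geometry itself. With B3LYP-D3(BJ)/def2-SVP as the reference, M06-2X/6-311+G(d,p)//B3LYP-D3(BJ)/def2-SVP gives a barrier, counted from the reactant at its lowest located minimum, that is 5.4 kcal/mol higher, in electronic energy in the gas phase. Staying with that functional, with B3LYP-D3(BJ)/def2-SVP as the reference, M06-2X/def2-TZVP//B3LYP-D3(BJ)/def2-SVP gives a barrier, counted from the reactant at its lowest located minimum, that is 7.2 kcal/mol higher, in electronic energy in the gas phase. One more, and I am done with methods: with B3LYP-D3(BJ)/def2-SVP as the reference, ωB97X-D/6-311+G(d,p)//B3LYP-D3(BJ)/def2-SVP gives a barrier, counted from the reactant at its lowest located minimum, that is 3.8 kcal/mol higher, in electronic energy in the gas phase.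

Last I put a continuum around the molecule. Going from the gas phase to a conductor-like polarizable continuum model of acetonitrile at B3LYP-D3(BJ)/def2-SVP, in electronic energy, lowers the barrier, counted from the reactant at its lowest located minimum, by 1.4 kcal/mol. Going from the gas phase to the SMD (solvation model based on density) continuum model of acetonitrile at B3LYP-D3(BJ)/def2-SVP, in electronic energy, moves the barrier, counted from the reactant at its lowest located minimum, by 0.4 kcal/mol: the two values count as about the same. Two further continuum settings remain. Going from the gas phase to a conductor-like polarizable continuum model of toluene at B3LYP-D3(BJ)/def2-SVP, in electronic energy, moves the barrier, counted from the reactant at its lowest located minimum, by 0.7 kcal/mol: the two values count as about the same. Going from the gas phase to the SMD (solvation model based on density) continuum model of toluene at B3LYP-D3(BJ)/def2-SVP, in electronic energy, moves the barrier, counted from the reactant at its lowest located minimum, by 0.1 kcal/mol: the two values count as about the same.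

Where does the step lead? The computed path shows a reaction energy of -10.0 kcal/mol in electronic energy between the minima at the two ends of the path at B3LYP-D3(BJ)/def2-SVP in the gas phase. The computed step has a reaction energy of -13.8 kcal/mol in electronic energy between the minima at the two ends of the path at ωB97M-V/def2-TZVP//B3LYP-D3(BJ)/def2-SVP in the gas phase. The optimised minima give a reaction energy of -13.5 kcal/mol in electronic energy between the reactant and the product, each at its lowest located minimum at ωB97M-V/def2-TZVP//B3LYP-D3(BJ)/def2-SVP in the gas phase. The blind forecast of -17.0 kcal/mol for the reaction energy in electronic energy between the reactant and the product, each at its lowest located minimum at ωB97M-V/def2-TZVP//B3LYP-D3(BJ)/def2-SVP in the gas phase proved 3.5 kcal/mol too low.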